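`Fc1cccc([NH2+:8][BH3-:7])c1.C[C:5](C(F)(F)F)=[O:1]>>Fc1cccc([NH:8][BH2:7])c1.C[C@H:5](C(F)(F)F)[OH:1]`

`C1CC([NH2+:8][BH3-:7])C1.C[C:5](C(F)(F)F)=[O:1]>>C1CC([NH:8][BH2:7])C1.C[C@H:5](C(F)(F)F)[OH:1]`

Taken from left to right as drawn, the one reaction is a transfer of two hydrogens from an amine borane to a carbonyl group and so is the other.

The 3-fluorophenyl member and the cyclobutyl member share one ketone and one set of named atoms. In each, the left-hand side holds that ketone, whose carbonyl carbon C5 carries a methyl group and a trifluoromethyl group and is double-bonded to O1, beside an amine borane in which N8 is bonded to B7. H8 stands on N8 and H7 on B7, and the drawing gives N8 a positive and B7 a negative formal charge. The right-hand side holds an alcohol, with C5 drawn as a stereocentre, and a neutral molecule with one hydrogen on N8 and two on B7.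

Two bonds are new on the right-hand side: H8-O1 and H7-C5. Two are gone: H8-N8 and B7-H7. C5-O1 drops to a single bond.

The changed group is the one on N8. In the 3-fluorophenyl member it is a benzene ring joined to N8 through one ring carbon, with fluorine meta to that carbon and four bonds from N8. In the cyclobutyl member it is a four-membered carbon ring, also joined to N8 through one ring carbon. On both sides of each reaction the group stands directly on N8, an atom whose bonds change, and one atom from B7. It has no bond to the molecule containing C5 and O1.

Both reaction energies are defined alike: the difference between the separate, relaxed molecules of the two sides, with the left-hand side subtracted; lower means more negative or less positive, and a lower member is named only where the two differ by more than 1.0 kcal/mol; neither the level nor the medium changes: each number is a reaction energy at B3LYP-D3(BJ)/def2-SVP in the gas phase; the four numbers rest on the structures optimised at B3LYP-D3(BJ)/def2-SVP, on which the harmonic frequencies are computed at the same level; in the free energies the temperature is 298.15 K and each molecule is an ideal gas at 1 atm.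

For the reaction energy in electronic energy the calculation returns -32.1 kcal/mol for the 3-fluorophenyl member and -26.4 kcal/mol for the cyclobutyl member; the difference comes to 5.7 kcal/mol, and the lower value belongs to the 3-fluorophenyl member.

In free energy the reaction energy of the 3-fluorophenyl member is -28.4 kcal/mol and that of the cyclobutyl member -23.9 kcal/mol: a difference of 4.5 kcal/mol, and the 3-fluorophenyl member lies lower.

The difference, the cyclobutyl member's reaction energy less the 3-fluorophenyl member's, is itself a reaction energy: that of a formal exchange, the cyclobutyl member's reaction run forwards and the 3-fluorophenyl member's run backwards.

The shifts from electronic energy to free energy are +3.7 kcal/mol (the 3-fluorophenyl member) and +2.5 kcal/mol (the cyclobutyl member); the difference between the two changes by 1.2 kcal/mol, from +5.7 kcal/mol to +4.5 kcal/mol.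

For this class the count runs over 271 pairs, which draw on 249 reactions: by size, reaction energies shift by 2.0 kcal/mol in the median and differences change by 0.4 kcal/mol; eight in ten differences change by no more than 0.8 kcal/mol; a lower member can be named in electronic energy in 198 pairs: in free energy the same member is lower in 184, the other in none, and the call is too close in 14; that count includes this pair.

In the case of one more pair from this class, estimate the difference in free energy by the one in electronic energy; eight times out of ten the two lie within 0.8 kcal/mol; of the 198 ranked pairs the ranking survives in 184; single reaction energies are shifted at least twice as much, 2.0 kcal/mol against 0.4 kcal/mol in the median; agreement between the two settings is counted; the accuracy of the harmonic treatment is a separate matter.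

For this pair the rule is off by 1.2 kcal/mol, a miss outside the 0.8 kcal/mol that covers eight pairs in ten; and the 3-fluorophenyl member keeps the lower reaction energy from electronic energy to free energy.

How often such an estimate holds was counted on some computed cases of the class; for further cases it may hold less often.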